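`C[C@@:9]12CC[C@@H:2]([CH:7]=[N:3]1)[N:6]=[N:1]2>>C[C:9]1=[N:3][CH:7]=[CH:2]CC1.[N:6]#[N:1]`

`CNC(=O)[C@H]1C[C@@:9]2(C)[N:3]=[CH:7][C@@H:2]1[N:6]=[N:1]2>>CNC(=O)[C@H]1C[C:9](C)=[N:3][CH:7]=[CH:2]1.[N:6]#[N:1]`

One class holds both reactions shown: taken from left to right as drawn, either one is a retro-Diels-Alder loss of dinitrogen from the bridged adduct of an azine and an alkene or allene.

A single substitution separates the two structures: a hydrogen atom on a ring carbon of the hydrogen member is replaced by a methylcarbamoyl group in the methylcarbamoyl member. The left-hand side of each reaction is one bridged bicyclic molecule. Its bridgehead atoms are C9, which carries a methyl group, and C2. Three bridges of two atoms each join them: N1 and N6, linked by a double bond; N3 and C7, also linked by a double bond; and a pair of saturated carbon atoms. The right-hand side of each reaction is two molecules: dinitrogen and a six-membered ring that contains one nitrogen atom. In both members, C9-N1 and N6-C2 break. C9-N3 rises to a double bond, and so does C2-C7, while C7-N3 drops to a single bond. N1-N6, double on the left-hand side, is triple on the right-hand side. The methylcarbamoyl group stands on the saturated carbon bonded directly to C2, next to an atom whose bonds change, on both sides of the reaction. A methylene carbon separates that carbon from C9.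

The same structures, those optimised at B3LYP-D3(BJ)/def2-SVP, are used at both levels; only the level changes; the reaction energies stay electronic and in the gas phase; two reaction energies within 1.0 kcal/mol of each other are too close to call; otherwise the more negative one is named as the lower; for both members the reaction energy is taken between the separate, relaxed molecules of the two sides, right-hand side less left-hand side.

At B3LYP-D3(BJ)/def2-SVP the hydrogen member shows a reaction energy of -31.6 kcal/mol, the methylcarbamoyl member one of -33.6 kcal/mol; the difference comes to 2.0 kcal/mol, and the lower value belongs to the methylcarbamoyl member.

At ωB97M-V/def2-TZVP, -34.3 kcal/mol is computed as the reaction energy of the hydrogen member, -36.4 kcal/mol as that of the methylcarbamoyl member; the difference comes to 2.1 kcal/mol, and the lower value belongs to the methylcarbamoyl member.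

The methylcarbamoyl member's reaction energy less the hydrogen member's equals the energy of an exchange on paper, in which the methylcarbamoyl member's reaction runs forwards and the hydrogen member's backwards.

The step from B3LYP-D3(BJ)/def2-SVP to ωB97M-V/def2-TZVP changes the reaction energy of the hydrogen member by -2.7 kcal/mol and that of the methylcarbamoyl member by -2.8 kcal/mol; the difference reads -2.0 kcal/mol at B3LYP-D3(BJ)/def2-SVP and -2.1 kcal/mol at ωB97M-V/def2-TZVP and so changes by 0.1 kcal/mol.

Within the class (416 counted pairs from 385 reactions), by size, reaction energies shift by 3.1 kcal/mol in the median and differences change by 0.2 kcal/mol; eight in ten differences change by no more than 0.5 kcal/mol; a lower member is named at B3LYP-D3(BJ)/def2-SVP in 191 pairs; at ωB97M-V/def2-TZVP that member stays lower in 168, gives way in none, and the call is too close in 23; this pair was itself counted for the class.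

For a pair of the class that was not counted, carry the difference at B3LYP-D3(BJ)/def2-SVP over unchanged; eight times out of ten the difference at ωB97M-V/def2-TZVP lies within 0.5 kcal/mol of that; the lower member stays the lower in 168 of 191 pairs that can be ranked; single reaction energies are shifted at least twice as much, 3.1 kcal/mol against 0.2 kcal/mol in the median; agreement between the two settings is counted; the accuracy of either level is a separate matter.

For this pair the rule is off by 0.1 kcal/mol, a miss within the 0.5 kcal/mol that covers eight pairs in ten; the methylcarbamoyl member stays the lower member, at B3LYP-D3(BJ)/def2-SVP and at ωB97M-V/def2-TZVP.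

How often such an estimate holds was counted on some computed cases of the class; for further cases it may hold less often.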